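`O=[C:4]1[CH:2]=[C:7](Br)[C@@H:1]1F`

C4-C1, C4-C2, C7-C1 and C2-C7 are the bonds to ask about in `O=[C:4]1[CH:2]=[C:7](Br)[C@@H:1]1F>>O=[C:4]=[CH:2]/[C:7](Br)=[CH:1]/F`. As drawn, from left to right, this step is an electrocyclic ring opening of a cyclobutenone to a vinylketene.

What is the molecule on the left? It is a four-membered ring holding a ketone group and one carbon-carbon double bond. C4 is the carbonyl carbon, and C2 and C7 carry the double bond. C7 bears bromine and C2 bears hydrogen. C1 is a stereocentre bearing fluorine and hydrogen.

Which bonds are lost or new on the right? C4-C1 breaks, and no new pair of atoms is joined.

What becomes of the other ring bonds? C4-C2 rises to a double bond, C7-C1 rises to a double bond, and C2-C7 drops to a single bond.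

What stands on the right, then? It is an open chain of four carbons. C4 is the ketene carbon, double-bonded to oxygen and to C2. C1 ends the chain, bearing fluorine and hydrogen.

The comparison is of electronic energies in the gas phase; reaction energies are differences between the reactant and the product, each at its lowest located minimum; both levels are run on one set of geometries, from B3LYP-D3(BJ)/def2-SVP. For this step the calculation gives a reaction energy of -4.1 kcal/mol at B3LYP-D3(BJ)/def2-SVP and of -4.7 kcal/mol at B3LYP-D3(BJ)/def2-TZVP, a shift of -0.6 kcal/mol. For this class (919 counted steps), the shift has its median at -1.8 kcal/mol; -2.9 kcal/mol to -0.7 kcal/mol holds eight of ten; among those counted, this step lies over that span. For a further step of this class, the reaction energy at B3LYP-D3(BJ)/def2-TZVP is estimated as the one at B3LYP-D3(BJ)/def2-SVP less 1.8 kcal/mol, with a margin of 1.1 kcal/mol, that span's farthest reach from its median; it is the shift's spread that the margin measures: how near either level comes to the true value is another matter. Applied to this step, the rule turns -4.1 kcal/mol into -5.9 kcal/mol (less 1.8 kcal/mol); the calculation at B3LYP-D3(BJ)/def2-TZVP has -4.7 kcal/mol, a gap of 1.2 kcal/mol, outside the margin.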